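The bonds to be made and broken are read from the labelled reaction `O=[C:9]1[CH2:3][C@@:6](c2ccccc2)(c2ccc(F)cc2)[O:4]1>>O=[C:9]=[O:4].Fc1ccc([C:6](c2ccccc2)=[CH2:3])cc1`. As drawn, from left to right, this step is a loss of carbon dioxide from a beta-lactone ([2+2] cycloreversion to an alkene). Two bonds break, C3-C9 and C6-O4, and no pair of atoms that is unbonded in the reactant becomes bonded in the products. The reactant `O=[C:9]1[CH2:3][C@@:6](c2ccccc2)(c2ccc(F)cc2)[O:4]1` contains a four-membered ring of C9, C3, C6 and O4. C9 is the carbonyl carbon of the lactone: it carries a doubly bonded oxygen outside the ring and is singly bonded to the ring oxygen O4 and to the methylene carbon C3. C3 bears two hydrogens and links C9 to C6. Besides its bonds to C3 and O4, C6 bears a phenyl group and a para-fluorophenyl group, whose fluorine stands at the position opposite the bond to C6. C6 is a stereocentre with four different groups, and the reactant is drawn as a single enantiomer. The ring splits into two molecules. C9 and O4 leave as `O=[C:9]=[O:4]`: O4-C9 rises to a double bond, and C9 then has two doubly bonded oxygens and no other neighbour. C3 and C6 remain in the alkene `[CH2:3]=[C:6](c1ccccc1)c1ccc(F)cc1`: C3-C6 rises to a double bond, C3 becomes a methylene end, and C6 carries both aryl groups. With three neighbours, C6 is no stereocentre in the alkene. Each barrier stands above the reactant at its lowest located minimum; the geometries are those optimised in the gas phase, and a solvent model enters by single-point energies on them; the barriers told here are electronic energies, all at B3LYP-D3(BJ)/def2-SVP. From the gas phase to a conductor-like polarizable continuum model of toluene this step's barrier goes from 26.6 kcal/mol to 22.9 kcal/mol, a shift of -3.7 kcal/mol with the change of medium. Among the steps counted for the class, 172 in all, the shifts centre on a median of -2.1 kcal/mol, with eight of ten inside -3.5 kcal/mol to -0.3 kcal/mol; this step belongs to those counted and lies below that span. Turning to a further step of this class, its barrier in the gas phase less 2.1 kcal/mol stands for the one in the conductor-like model of toluene; the margin that goes with the estimate is 1.8 kcal/mol (so far does the span reach from its median); the margin is on the shift alone, not on how true the continuum model is; with 1.8 kcal/mol of margin on 2.1 kcal/mol, eight cases of ten share the sign of the shift, while its size runs from -3.5 kcal/mol to -0.3 kcal/mol. Carried out on this step, the rule gives 26.6 kcal/mol less 2.1 kcal/mol, that is 24.5 kcal/mol; the calculation in the conductor-like model of toluene gives 22.9 kcal/mol, and that leaves 1.6 kcal/mol, inside the margin; without the 2.1 kcal/mol of the rule the gap is 3.7 kcal/mol; the margin goes by the span's longer side, so a step past the end that lies nearer the median may still be inside it. With the geometries unchanged, a better level, ωB97M-V/def2-TZVP, gives this step a gas-phase barrier of 34.0 kcal/mol.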